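`CC(=O)c1ccc([CH2:6][CH2:1][S@:9](C)=[O:2])cc1`

H6-O2 is the one bond to be made, and H6-C6 and C1-S9 are the two to be broken, in the step `CC(=O)c1ccc([CH2:6][CH2:1][S@:9](C)=[O:2])cc1>>CC(=O)c1ccc([CH:6]=[CH2:1])cc1.C[S:9][OH:2]`. As drawn, from left to right, this step is a sulfoxide syn elimination. The reactant `CC(=O)c1ccc([CH2:6][CH2:1][S@:9](C)=[O:2])cc1` is a benzene ring with two substituents para to each other: an acetyl group and a two-carbon chain that ends in a methyl sulfoxide. In that chain C6 is the methylene carbon bonded to the ring, and it bears H6 and one further hydrogen. C1 is the methylene carbon bonded to C6 and to S9. S9 is a stereocentre as drawn, with C1, a methyl group and O2 around it. On the product side C6-C1 rises to a double bond, and this gives the alkene `[CH2:1]=[CH:6]c1ccc(C(C)=O)cc1`, in which a vinyl group stands para to the acetyl group. C1 is the terminal methylene carbon of that vinyl group, and C6 is the ring-bound carbon with one hydrogen. The second product, `C[S:9][OH:2]`, is methanesulfenic acid, in which H6 has passed from C6 to O2. Its sulfur-oxygen bond is drawn single, against double in the reactant. Both levels are run on one set of geometries, from B3LYP-D3(BJ)/def2-SVP; the comparison is of electronic energies in the gas phase; a reaction energy is the difference between the separate, relaxed molecules of the two sides. From M06-2X/def2-TZVP to ωB97M-V/def2-TZVP this step's reaction energy goes from 16.2 kcal/mol to 18.3 kcal/mol; that is a shift of +2.1 kcal/mol. Among the 121 steps counted for this class, the shift has its median at +1.9 kcal/mol; +1.5 kcal/mol to +2.4 kcal/mol holds eight of ten; among those counted, this step lies inside that span. Given a further step of the class, the estimate of the reaction energy at ωB97M-V/def2-TZVP is the value at M06-2X/def2-TZVP plus 1.9 kcal/mol, allowing 0.5 kcal/mol, that span's farthest reach from its median; it is the shift's spread that the margin measures: how near either level comes to the true value is another matter. Worked on this step, 16.2 kcal/mol plus 1.9 kcal/mol makes 18.1 kcal/mol; at ωB97M-V/def2-TZVP the calculation gives 18.3 kcal/mol, 0.2 kcal/mol away, inside the margin; if the 1.9 kcal/mol is left out, the gap comes to 2.1 kcal/mol.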